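One thing differs. The ring `F[C:3]1=[CH:10][CH2:5][CH:4]=[CH:11][CH2:8]1` carries a fluoro group on C3, and the ring `Brc1ccc([C:3]2=[CH:10][CH2:5][CH:4]=[CH:11][CH2:8]2)cc1` carries a 4-bromophenyl group on that same C3. Each ring has six atoms and no other group. Each starts with two double bonds, C3-C10 and C4-C11, and two saturated ring carbons, C8 and C5. I write down what has to happen. H5 comes off C5 and H8 comes off C8, H5-H8 forms, and the ring ends up aromatic. The products are `Fc1ccccc1` and `Brc1ccc(-c2ccccc2)cc1`, each with a hydrogen molecule.

Now I place the group. It stands on C3, and C3 is bonded directly to C8. C8-H8 breaks, so the group sits next to a reacting carbon. H5-C5 breaks two bonds away from C3.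

I have my questions. How high is each barrier? At each transition state, how do C8-H8 and H5-C5 compare? What charge sits on C8? Where does the step end?

I need energies now, and I fix their convention: what follows is electronic energy at ωB97M-V/def2-TZVP on geometries from B3LYP-D3(BJ)/def2-SVP in the gas phase wherever nothing else is named, with each barrier counted from the reactant at its lowest located minimum. In the calculation, from the fluoro member to the 4-bromophenyl member the barrier in electronic energy above the reactant at its lowest located minimum at ωB97M-V/def2-TZVP//B3LYP-D3(BJ)/def2-SVP in the gas phase goes down by 4.4 kcal/mol, from 53.7 kcal/mol to 49.3 kcal/mol.

On to the transition states. The charges are IAO charges and the bond orders are of Wiberg's kind, in the IAO basis, at B3LYP-D3(BJ)/def2-SVP. I take the two breaking bonds as a pair, C8-H8 beside the group and H5-C5 two bonds from it. I begin with the fluoro member. In its optimised structure, H5-C5 at the transition state of the fluoro member, 1.50 Å, and C8-H8, 1.50 Å, are about the same. Progress is the next thing to check, and at the transition state of the fluoro member, C8-H8 and H5-C5 are about equally far along.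

I turn to the 4-bromophenyl member and ask the same two things. Here H5-C5 at the transition state of the 4-bromophenyl member, 1.51 Å, and C8-H8, 1.50 Å, are about the same. As for progress, at the transition state of the 4-bromophenyl member, H5-C5 and C8-H8 are about equally far along.

Now I set the two members side by side. What about the new bond H5-H8, and the charges on the atoms that move? The two members are about the same in the H5-H8 distance, the H5-C5 distance, the C8-H8 distance, the charge on H5, the charge on C5 and the charge on H8, all at the transition state.

C8 is still open, the carbon beside the group. The charge on C8 at the transition state of the 4-bromophenyl member, -0.16 e, is more positive than that at the transition state of the fluoro member, -0.19 e.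

Where does the saddle point sit on the path? The transition state is central in both members.

I go on to the end of the step, with the aromatic ring and the hydrogen molecule apart. The reaction energy in electronic energy between the separate, relaxed molecules of the two sides at ωB97M-V/def2-TZVP//B3LYP-D3(BJ)/def2-SVP in the gas phase for the 4-bromophenyl member, 0.6 kcal/mol, is lower than that for the fluoro member, 2.4 kcal/mol.

I have one more pair of barriers to place beside the first pair. The barrier in electronic energy above the reactant at its lowest located minimum at B3LYP-D3(BJ)/def2-SVP in the gas phase for the 4-bromophenyl member, 46.0 kcal/mol, is lower than that for the fluoro member, 50.2 kcal/mol.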